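Begin at the reactant end of the path, before any bond has started to change. You have two separate molecules there, and they go over into one: `CN(C)C(=O)[N-:3]/[N+:2](C)=[N:9]/C.Br[C:8]#[CH:1]>>CN(C)C(=O)[N:3]1[N:2](C)[N:9](C)[CH:1]=[C:8]1Br`. As drawn, from left to right, this step is a 1,3-dipolar cycloaddition of an azimine to an alkyne.

What do you see when you look at the azimine `C/[N:9]=[N+:2](\C)[N-:3]C(=O)N(C)C`? You see a chain of three nitrogens: N3, N2 and N9. As drawn, N3 carries the formal negative charge and N2 the formal positive charge. N3 is joined to N2 by a single bond, and N2 is joined to N9 by a double bond. What hangs on that chain? N2 bears a methyl group, and so does N9. N3 bears a carbonyl group, and the carbon of that carbonyl carries a dimethylamino group, so a dimethylamide group sits on this end of the chain.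

Now take the alkyne `[CH:1]#[C:8]Br`. Its two carbons, C1 and C8, share a triple bond. C8 bears a bromine atom and C1 bears a hydrogen atom.

Which atoms meet? The drawing pairs the ends of the nitrogen chain with the ends of the alkyne. N9, the methyl-bearing end, meets C1, the carbon with the hydrogen. N3, the end with the dimethylamide group, meets C8, the carbon with the bromine. Two bonds form: N9-C1 and N3-C8. No bond breaks in the drawing.

What happens to the bonds already there? N9-N2 drops to a single bond, and C1-C8 drops to a double bond.

Where does that leave you at the product end? You arrive at `CN(C)C(=O)[N:3]1[C:8](Br)=[CH:1][N:9](C)[N:2]1C`, in which the atoms N3, N2, N9, C1 and C8 close a ring. All three nitrogens are neutral as drawn. Every group has stayed where it was: the methyl groups on N2 and N9, the dimethylamide group on N3, the hydrogen on C1 and the bromine on C8. In the ring, the bromine-bearing carbon stands next to N3, and the hydrogen-bearing carbon stands next to N9.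

Energies are electronic, at B3LYP-D3(BJ)/def2-SVP in the gas phase, counted from the complex of the two partners; how far a bond has come means the share made of its change in Wiberg bond order between the path's two ends. 15.0 kcal/mol up to the saddle point, -46.3 kcal/mol from end to end of the path. At the saddle point N9-C1 measures 2.05 Å (bond order 0.38) and N3-C8 measures 2.28 Å (bond order 0.26). On the mean the two forming bonds have come 29% of their way at the saddle point; the 158 steps of its class computed alike show a median of 30%, eight of ten between 28% and 32%: this step lies at the lower edge of that span, within a point of its end. Up to a reaction energy of -51.5 kcal/mol, their median, these steps make up the more downhill half, with saddle points at a median of 29%; the other half at 30%: within a point of each other: in this class the two halves do not part; this step is of the less downhill half. The 87 classes computed alike, cut in three by their median reaction energies: in the most downhill third (-107.9 kcal/mol to -31.5 kcal/mol) the classes' saddle points lie at a median of 27%, in the middle third at 39%, in the third at the uphill end (-9.5 kcal/mol to +39.7 kcal/mol) at 51%; this step's class, at -51.5 kcal/mol, is of the first third; for related steps textbooks know this direction, the more downhill the earlier the saddle point, as the Hammond postulate. In this step's class the bonds have come within 2 points of the class's median in eight of ten or more of the steps: so much to allow for on a next step of the class.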